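The reacting atoms of `C/[C:5](=[S+:3]\[O-:9])C1OCCO1` stand in a short chain: C5, S3 and O9. C5 is doubly bonded to S3 and carries a methyl group and a dioxolane ring, attached through the ring carbon that lies between the two ring oxygens. S3 has a formal positive charge and O9 a formal negative one. The partner, `[CH:7]#[C:1]C`, has a triple bond between C1, which bears a methyl group, and C7, which bears a hydrogen. C5 and O9 are the two ends of the chain, and each can bond to one alkyne carbon, closing a ring of five atoms that contains C5, S3, O9, C1 and C7.

Two pairings are possible, and each path forms two bonds. The substituted carbon at oxygen path, `C/[C:5](C1OCCO1)=[S+:3]\[O-:9].C[C:1]#[CH:7]>>C[C@@:5]1(C2OCCO2)[S:3][O:9][C:1](C)=[CH:7]1`, makes C5-C7 and O9-C1 and ends in `CC1=C[C@](C)(C2OCCO2)SO1`. The substituted carbon at carbon path, `C/[C:5](C1OCCO1)=[S+:3]\[O-:9].C[C:1]#[CH:7]>>C[C@:5]1(C2OCCO2)[S:3][O:9][CH:7]=[C:1]1C`, makes C5-C1 and O9-C7 and ends in `C[C:1]1=[CH:7][O:9][S:3][C@:5]1(C)C1OCCO1`. On both paths C5-S3 drops to a single bond, and the triple bond of the alkyne ends as the double bond of the ring. The two products differ in the position of the alkyne's methyl group: it stands on the ring carbon bonded to O9 in one and on the ring carbon bonded to C5 in the other.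

What would one expect from these drawings alone? The forecaster reasoned that C5 would become a quaternary centre that already carries two groups. It reasoned that bringing the methyl-bearing C1 up to C5 would set one methyl group against those two substituents, and that the oxygen end would be easily approached by C1. The forecaster thought that the methyl group would make the alkyne the electron-rich partner with its larger orbital lobe on C7. The forecaster judged that C5 would be the electrophilic end of the chain, and that the contact between C7 and C5 would be the strongest stabilizing interaction. The forecaster expected that the substituted carbon at oxygen path would have the lower barrier, and it guessed a definite size for the gap between the two barriers.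

Unless something else is named, an energy here is an electronic energy at ωB97M-V/def2-TZVP on geometries from B3LYP-D3(BJ)/def2-SVP in the gas phase, and a barrier is counted from the separated molecules. On the sequence of the two paths, the blind forecast that the substituted carbon at oxygen path would have the lower barrier holds: the barrier in electronic energy above the separated molecules at ωB97M-V/def2-TZVP//B3LYP-D3(BJ)/def2-SVP in the gas phase on the substituted carbon at carbon path, 27.3 kcal/mol, is higher than that on the substituted carbon at oxygen path, 24.0 kcal/mol. The blind forecast of 3.0 kcal/mol for the gap by which the substituted carbon at oxygen path would lie below the other, both barriers taken in electronic energy above the separated molecules at ωB97M-V/def2-TZVP//B3LYP-D3(BJ)/def2-SVP in the gas phase, came out 0.3 kcal/mol too small, which counts as a hit.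

In the calculation, the substituted carbon at oxygen path is favoured over the substituted carbon at carbon path, of the paths computed, and the barrier in electronic energy above the separated molecules at ωB97M-V/def2-TZVP//B3LYP-D3(BJ)/def2-SVP in the gas phase of the substituted carbon at oxygen path lies 3.3 kcal/mol below that of the substituted carbon at carbon path. For comparison, the barrier in electronic energy above the separated molecules at B3LYP-D3(BJ)/def2-SVP in the gas phase on the substituted carbon at carbon path, 16.6 kcal/mol, is higher than that on the substituted carbon at oxygen path, 13.9 kcal/mol. Between the two ring products, the reaction energy in electronic energy between the separate, relaxed molecules of the two sides at ωB97M-V/def2-TZVP//B3LYP-D3(BJ)/def2-SVP in the gas phase on the substituted carbon at carbon path, -49.9 kcal/mol, is higher than that on the substituted carbon at oxygen path, -53.5 kcal/mol.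

Now the transition states themselves, in each of which the reacting atoms form a ring of five atoms. Bond orders are Wiberg bond orders in the IAO basis and charges are IAO charges, at B3LYP-D3(BJ)/def2-SVP. The transition state is early in both paths. The two new bonds of one path can be followed first: C5-C7 has made 39% of its change in bond order at the transition state of the substituted carbon at oxygen path, and O9-C1 has made 23% of its change in bond order. At the transition state of the substituted carbon at oxygen path, O9-C1 is less advanced than C5-C7. Across the fork, C5-C1 has made 34% of its change in bond order at the transition state of the substituted carbon at carbon path, and O9-C7 has made 30% of its change in bond order.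

Turning to the charges, the charge on C5 at the transition state of the substituted carbon at carbon path, -0.14 e, and that at the transition state of the substituted carbon at oxygen path, -0.13 e, are about the same. On the alkyne side, the calculation assigns a charge of -0.26 e on C7 at the transition state of the substituted carbon at oxygen path and a charge of 0.06 e on C1. The same two atoms, taken in the same sequence, show a charge of -0.14 e on C7 at the transition state of the substituted carbon at carbon path and a charge of -0.06 e on C1. At the oxygen end of the chain, the charge on O9 at the transition state of the substituted carbon at oxygen path, -0.74 e, is more negative than that at the transition state of the substituted carbon at carbon path, -0.69 e.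

Does the charge on O9 at the transition state go along with the barrier?

In this pair the lower barrier in electronic energy above the separated molecules at ωB97M-V/def2-TZVP//B3LYP-D3(BJ)/def2-SVP in the gas phase goes with the more negative charge on O9 at the transition state.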